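`N#CC[C@@H:1]1[CH:7]=[CH:3][CH2:6][S@:4](=O)[O:8]1>>N#CC/[CH:1]=[CH:7]/[CH:3]=[CH2:6].O=[S:4]=[O:8]`

`O=[N+]([O-])c1cccc([C@H:1]2[CH:7]=[CH:3][CH2:6][S@@:4](=O)[O:8]2)c1>>O=[N+]([O-])c1cccc(/[CH:1]=[CH:7]/[CH:3]=[CH2:6])c1.O=[S:4]=[O:8]`

The two reactions drawn here belong to one class: read from left to right, each is a retro-hetero-Diels-Alder loss of sulfur dioxide from a sultine to a diene.

The single change between the two structures is the group on C1. In the cyanomethyl member, a methylene carbon joins C1 to the cyano group. In the 3-nitrophenyl member, a benzene ring is bonded to C1 through one ring carbon, and the nitro group stands meta to that link. Each reactant is a six-membered ring made up of C1, C7, C3, C6, S4 and O8, with a double bond between C3 and C7. S4 bears an oxygen outside the ring and is bonded to C6 and O8. C1 carries O8, C7, one hydrogen and the varied group.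

In both members, two bonds break: C6-S4 and C1-O8. The ring opens at these two places. C3-C7 drops to a single bond, while C6-C3 and C7-C1 each rise to a double bond, and O8-S4 rises to a double bond. The varied group sits directly on C1, one end of the breaking C1-O8 bond. The products are a diene and sulfur dioxide. The diene is the four-carbon chain C1, C7, C3, C6, with a methylene end at C6 and the varied group still on C1; its C7-C1 double bond is drawn trans. The sulfur dioxide holds S4, O8 and the oxygen that S4 bore outside the ring.

The energies at both levels rest on the geometries optimised at B3LYP-D3(BJ)/def2-SVP; either member's barrier starts from the reactant at its lowest located minimum; every barrier below is an electronic energy in the gas phase; which barrier is the lower is said only for gaps over 1.0 kcal/mol.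

At B3LYP-D3(BJ)/def2-SVP, the cyanomethyl member has a barrier of 22.1 kcal/mol and the 3-nitrophenyl member one of 17.2 kcal/mol: the two lie 4.9 kcal/mol apart, and the 3-nitrophenyl member has the lower barrier.

The barriers at ωB97M-V/def2-TZVP are 26.0 kcal/mol for the cyanomethyl member and 20.7 kcal/mol for the 3-nitrophenyl member, a gap of 5.3 kcal/mol with the 3-nitrophenyl member as the lower.

From B3LYP-D3(BJ)/def2-SVP to ωB97M-V/def2-TZVP the cyanomethyl member's barrier moves by +3.9 kcal/mol and the 3-nitrophenyl member's by +3.5 kcal/mol; taken as the 3-nitrophenyl member's barrier less the cyanomethyl member's, the gap is -4.9 kcal/mol at B3LYP-D3(BJ)/def2-SVP and -5.3 kcal/mol at ωB97M-V/def2-TZVP, a move of 0.4 kcal/mol.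

With 240 pairs of 221 reactions of this class counted, the same change of level moves a barrier by 5.6 kcal/mol in the median and a pair's gap by 0.4 kcal/mol, sizes without sign; eight of ten gaps move by 1.2 kcal/mol or less; among the 117 pairs with a called gap at B3LYP-D3(BJ)/def2-SVP the order is the same at ωB97M-V/def2-TZVP for 87, the other way round for 1 and too close to call for 29; this pair is among those counted.

With a further pair of the class in view, what the gap is at B3LYP-D3(BJ)/def2-SVP serves as the estimate at ωB97M-V/def2-TZVP, and 1.2 kcal/mol is what eight of ten keep within; a barrier by itself moves by 5.6 kcal/mol in the median, at least twice as far as a gap (0.4 kcal/mol); these numbers leave aside how near either level comes to the truth.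

Here the gap moves by 0.4 kcal/mol and so lies within the 1.2 kcal/mol that eight of ten keep; the pair's order holds: the 3-nitrophenyl member has the lower barrier at B3LYP-D3(BJ)/def2-SVP and at ωB97M-V/def2-TZVP.

How often such an estimate holds was counted on some computed cases of the class; for further cases it may hold less often.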